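`c1cnc2c(cc(O[CH2:2][C:3](=[O:1])[NH:6][c:4]3sc(c(c3C(=O)OCC)C)C(OC)=O)cc2)c1`

The part that moves is the link C3-N6 at the centre of this molecule: `c1cnc2c(cc(O[CH2:2][C:3](=[O:1])[NH:6][c:4]3sc(c(c3C(=O)OCC)C)C(OC)=O)cc2)c1`. The step is a turn about the carbon-nitrogen bond in an N-aryl amide. The atom N6 carries the carbonyl carbon C3, the hydrogen H6 and the ring carbon C4. Both energies and geometries rest on a neural network potential, OrbMol v2. C4 belongs to a thiophene ring, where it sits beside the sulfur and next to a ring carbon bearing an ethyl ester; further round stand a methyl group and a methyl ester. At the other end of the axis, C3 carries the double-bonded oxygen O1 and the methylene carbon C2, and C2 leads through an ether oxygen to a quinoline ring. Turning about C3-N6 swings the thiophene ring and H6 around past O1 and C2, while both ring systems stay whole and every bond survives.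

The drawing leaves several matters open. Which partner of N6 faces O1 at each end of the turn? Does the nitrogen stay flat at the top, and does C3-N6 stretch there? Do the carbonyl and the C3-C2 bond respond? How tall is the barrier, and do the ends lie level?

The torsions answer the first question. In the first minimum C4 stands on the side of O1, and in the second minimum H6 does. In the first minimum the dihedral angle O1-C3-N6-H6 is about 180°, at the saddle point 74°, in the second minimum about 5°. In the first minimum the torsion angle O1-C3-N6-C4 is about 0°, at the saddle point -73°, in the second minimum about -175°. At the transition state C4 and H6 straddle the carbonyl plane and lean toward O1. The axis and its nitrogen come next. In the first minimum C3-N6 is 1.37 Å, at the transition state 1.44 Å, in the second minimum 1.39 Å. The sum of the three bond angles at N6 reads about 350° in the transition state, against 360° in the first minimum and 360° in the second minimum. The neighbouring bonds complete the geometry. At the transition state C3-O1 comes to 1.19 Å; it is 1.21 Å in the first minimum and 1.20 Å in the second minimum. C3-C2 measures 1.51 Å at the saddle point, against 1.53 Å in the first minimum and 1.52 Å in the second minimum. The potential was fitted to ωB97M-V in def2-TZVPD.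

With the shapes in hand, the energies follow. The zero is the starting minimum, in gas-phase electronic energy. The turn requires a climb of 16.5 kcal/mol to the saddle point. The path was traced from one starting conformer. The end lies 6.5 kcal/mol above the start. The motion can retrace itself over a return barrier of 10.0 kcal/mol. The turn about C3-N6 can run in either sense. Just one of the two ways over the top was followed.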